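`C[c:9]1c[cH:6][cH:8][cH:10][c:12]1[O:5][CH2:1][CH:4]=[CH2:2]`

Bonds to make and break: C10-C2 is made and O5-C1 is broken, on the labels of `C[c:9]1c[cH:6][cH:8][cH:10][c:12]1[O:5][CH2:1][CH:4]=[CH2:2]>>C[C:9]1=C[CH:6]=[CH:8][C@@H:10]([CH2:2][CH:4]=[CH2:1])[C:12]1=[O:5]`. As drawn, from left to right, this step is a Claisen-type [3,3]-sigmatropic rearrangement of an allyl vinyl or allyl aryl ether, sulfide or amine.

Left side: a benzene ring with two neighbouring substituents, an allyloxy group and a methyl group. O5 links the ring carbon C12 to the methylene carbon C1. C1 is joined to C4, and C4 is double-bonded to the terminal methylene carbon C2. The methyl group stands on C9, one ring neighbour of C12. The other ring neighbour, C10, carries a hydrogen.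

Right side: a cyclohexadienone, a six-membered carbon ring with a ketone group and two ring double bonds, plus an allyl group on the ring. C12 is the ketone carbon, and C12-O5 rises to a double bond. C10 is a stereocentre, drawn as one configuration, with its hydrogen, C8, C12 and the new partner C2 around it. In the ring, C10-C8, C10-C12 and C12-C9 each drop to a single bond, and C8-C6 rises to a double bond. The second ring double bond runs from C9 to its unlabelled ring neighbour. In the allyl group, C4-C2 drops to a single bond and C1-C4 rises to a double bond. C2 is now the methylene carbon on the ring, and C1 is the terminal methylene carbon.

A reaction energy is the difference between the reactant and the product, each at its lowest located minimum; all energies are electronic energies in the gas phase; the geometries come from B3LYP-D3(BJ)/def2-SVP and stay the same at both levels. This step's reaction energy reads 11.4 kcal/mol at M06-2X/def2-TZVP and 8.3 kcal/mol at ωB97M-V/def2-TZVP: a shift of -3.1 kcal/mol. Over 2,197 counted steps of this class, shifts run from -3.4 kcal/mol to -1.4 kcal/mol in eight cases of ten, with a median of -2.6 kcal/mol; this step, one of those counted, lies inside that span. On a further step of the class, take 2.6 kcal/mol off its reaction energy at M06-2X/def2-TZVP to estimate the one at ωB97M-V/def2-TZVP, usually to within 1.2 kcal/mol (how far the span above reaches from its median); the margin is on the shift between the two levels alone, not on how accurate either level is. Applied to this step, the rule turns 11.4 kcal/mol into 8.8 kcal/mol (less 2.6 kcal/mol), where ωB97M-V/def2-TZVP gives 8.3 kcal/mol; 0.5 kcal/mol apart, inside the margin.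

How often such an estimate holds was counted on some computed cases of the class; for further cases it may hold less often.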